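`CC(C)O[C@@H:1]([O:4][CH:9]=[CH2:8])[CH:5]=[CH2:2]`

C8-C2 has to be made and O4-C1 has to be broken. With its atoms labelled, the reaction is `CC(C)O[C@@H:1]([O:4][CH:9]=[CH2:8])[CH:5]=[CH2:2]>>CC(C)O/[CH:1]=[CH:5]\[CH2:2][CH2:8][CH:9]=[O:4]`. The starting material, `[CH2:8]=[CH:9][O:4][C@@H:1]([CH:5]=[CH2:2])OC(C)C`, is a mixed acetal built around one carbon, C1. This carbon carries one hydrogen and three groups: an isopropoxy group through its oxygen, a vinyloxy group through O4, and a vinyl group through C5. As drawn, C1 is a stereocentre. In the vinyloxy group, O4 is joined to C9, and C9 is double-bonded to the methylene end C8. In the vinyl group, C5 is double-bonded to the methylene end C2. So the two methylene ends, C8 and C2, are the atoms that meet. The reacting atoms C8, C9, O4, C1, C5 and C2 make a ring of six atoms at the transition state, and in the calculation this ring is a boat. Four further bonds of that ring change: C9-O4 rises to a double bond, C1-C5 rises to a double bond, C8-C9 drops to a single bond and C5-C2 drops to a single bond. The product, `CC(C)O/[CH:1]=[CH:5]\[CH2:2][CH2:8][CH:9]=[O:4]`, is an open chain of five carbons, running C9, C8, C2, C5, C1. C9 is now an aldehyde carbon with O4 as its carbonyl oxygen. C8 and C2 are two methylene groups side by side. C5 and C1 are the two carbons of the alkene, and the isopropoxy group stays on C1, so one end of the chain is an enol ether and the other an aldehyde. The stereocentre at C1 is gone from the product, and the drawn product carries its stereochemistry in the alkene instead, with the isopropoxy group and C2 on the same side of C1-C5. As drawn, this reaction is a Claisen-type [3,3]-sigmatropic rearrangement of an allyl vinyl or allyl aryl ether, sulfide or amine; a card of that class is counted over 41 such reactions that we have computed ourselves, each with a path that joins its two ends; all of them are computed here along the path that passes through a boat-shaped saddle point and forms the new stereogenic double bond in the (Z) form, and start from a 4-substituted allyl vinyl ether. At ωB97M-V/def2-TZVP//B3LYP-D3(BJ)/def2-SVP in the gas phase, all energies are electronic; a barrier counts from the minimum at the reactant end of the path. Eight of ten barriers of the card lie between 31.5 kcal/mol and 34.2 kcal/mol; the median is 32.3 kcal/mol. The card's test on itself: each member is left out in turn and given the median of the others; the mean absolute error is 1.2 kcal/mol, and 90% of the estimates lie within two kcal/mol. Made without this reaction, the estimate is 32.3 kcal/mol. Its calculated barrier is 31.4 kcal/mol. Against the card's middle eight tenths this barrier lies at the span's lower edge. The estimate is 0.9 kcal/mol too high; this miss is about as large as the card's mean error, 1.2 kcal/mol. At the saddle point, for C8-C2 eight of ten of the card's reactions have 2.44 Å to 2.56 Å, the card estimates 2.50 Å, and the calculation gives 2.53 Å; for O4-C1 eight of ten of the card's reactions have 1.98 Å to 2.06 Å, the card estimates 2.01 Å, and the calculation gives 2.09 Å. The saddle point is central, judged by how far the bond changes have come.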